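A: What does the transition state of this step look like, and how high is its barrier?

B: Draw the step for me.

A: Here it is: `Cc1cccc(O)c1C(=O)O[C@@H]1C(=O)C(CO)=C[C@@H](O)[C@H]1[OH:2].CC(C)[C:6](=O)[n+:9]1ccc(N2CCCC2)cc1.CC(=O)[O-:1]>>Cc1cccc(O)c1C(=O)O[C@@H]1C(=O)C(CO)=C[C@@H](O)[C@H]1[O:2][C:6](=O)C(C)C.CC(=O)[OH:1].c1c[n:9]ccc1N1CCCC1`

A: The change drawn is an acyl transfer from an acyl pyridinium ion to an alcohol, with a carboxylate taking the proton.

B: Which bonds have to change?

A: O2-C6 and H2-O1 form; C6-N9 and O2-H2 break.

B: The substrate carries other hydroxyl groups too. Which oxygen takes part as drawn?

A: The substrate has a six-membered carbocycle. O2 is a hydroxyl oxygen on that ring. The carbon bearing O2 has two ring neighbours: one carries the ester group, and the other carries a further hydroxyl. A hydroxymethyl group and a phenolic hydroxyl stand elsewhere in the molecule.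

B: And the other partners?

A: C6 is a carbonyl carbon bonded to an isopropyl group and to N9. N9 is the formally positive ring nitrogen of the pyridinium, with the pyrrolidine ring para to it. O1 is the formally negative oxygen of the acetate.

B: Then two things are open. Where does H2 stand between O2 and O1 at the saddle point? And how close is O2 to C6 there, with N9 on the other side of that carbon?

A: For the proton, the computed structure has O2-H2 measuring 1.39 Å at the saddle point and an H2-O1 distance of 1.08 Å at the saddle.

B: And around C6?

A: There the computation shows O2-C6 at 1.91 Å in the transition state and a C6-N9 distance of 1.54 Å at the transition state.

B: What are these distances to be set against?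

A: The two breaking bonds measure a C6-N9 distance of 1.47 Å at the path's start and an O2-H2 distance of 0.99 Å at the start of the path. The two forming bonds measure an O2-C6 distance of 1.38 Å at the path's end and an H2-O1 distance of 0.99 Å at the product end of the path.

B: What else describes those four bonds?

A: Bond orders are Wiberg values, taken from GFN2-xTB. The forming bonds show O2-C6 with a bond order of 0.37 at the saddle and H2-O1 with a bond order of 0.62. The breaking bonds show C6-N9 with a bond order of 0.79 and O2-H2 with a bond order of 0.21.

B: Now the energy. How high is the barrier?

A: The neural network potential OrbMol v2 gave the geometries and energies. The potential imitates ωB97M-V/def2-TZVPD. The electronic energies were corrected by a small network taught on similar steps at the potential's target DFT level. Values are gas-phase electronic energy, counted from the reactant-side minimum; at the start of the path the molecules lie together as one complex. The calculation shows a 13.6 kcal/mol barrier. The start is one located arrangement of the partners, in one conformer, which need not be the lowest.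

B: And where does the step finish?

A: The step comes out with an energy of reaction of -4.6 kcal/mol from start to end of the path, with the products together as one complex. The electronic energies hold no zero-point energy, and a hydrogen moves in this step. The drawing leaves out a hydrogen bond from a hydroxyl hydrogen that stays on its atom to an oxygen (two bonds from O1), present at all three points. Not drawn is a hydrogen bond at all three points, from another hydroxyl hydrogen that stays on its atom to O1. The path ends with the pyridine off the carbon, and a shallow adduct in between cannot be ruled out at the reference level.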